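Which bonds have to be made and broken in `CC(C)(C)[C:3]([CH:6]=[CH2:1])=[CH2:4].N#C[C:9]#[C:2]C#N>>CC(C)(C)[C:3]1=[CH:6][CH2:1][C:9](C#N)=[C:2](C#N)[CH2:4]1`, and what is the barrier of this step?

The step drawn here, read from left to right, is a Diels-Alder reaction with an alkyne as the dienophile.

The bonds to be made are C1-C9 and C4-C2, and no bond breaks outright. Four further bonds change in the same step: C1-C6 drops to a single bond, C3-C4 drops to a single bond, C6-C3 rises to a double bond, and C9-C2 drops to a double bond. The step joins two molecules into one, and no atom leaves.

The diene is `[CH2:1]=[CH:6][C:3](=[CH2:4])C(C)(C)C`. Its four reacting carbon atoms form the chain C1, C6, C3, C4. C1 and C4 are methylene ends, each with two hydrogens, and they are joined by double bonds to C6 and C3. C6 carries one hydrogen. C3 carries no hydrogen and bears a tert-butyl group. The diene is therefore substituted at one inner carbon, and its two ends differ: C4 is attached to the substituted carbon C3, and C1 is attached to C6.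

The alkyne is `N#C[C:9]#[C:2]C#N`. Its triple bond joins C9 and C2, and each of these carbons bears a cyano group and no hydrogen. The two ends of the alkyne are alike as drawn, so pairing C1 with C9 and C4 with C2 gives the same product as the opposite pairing.

At the saddle point the reacting atoms form a ring of six atoms.

The product `CC(C)(C)[C:3]1=[CH:6][CH2:1][C:9](C#N)=[C:2](C#N)[CH2:4]1` contains a new ring of six carbon atoms with two double bonds, C6-C3 and C9-C2, separated on each side by one of the methylene carbons C1 and C4. The tert-butyl group stands on C3, and the two cyano groups stand on the neighbouring ring carbons C9 and C2.

B3LYP-D3(BJ)/def2-SVP for energies, geometries and harmonic frequencies alike, ideal gases at 298.15 K and 1 atm each; in this class two molecules meet at the saddle point, and barriers count from the separated molecules.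

Added here are the changes in zero-point energy and thermal enthalpy and the entropy term, which is minus the temperature times the change in entropy.

In electronic energy 6.3 kcal/mol, in free energy 18.4 kcal/mol: this reaction's correction comes to +12.1 kcal/mol.

The entropy term alone comes to +11.6 kcal/mol: at the saddle point two molecules move as one unit, and free motion has turned into vibration.

In the 78 reactions counted for this class the median correction is +12.2 kcal/mol, four in five from +11.3 kcal/mol to +12.6 kcal/mol; here it lies inside that range.

What to try on a further reaction of the class: add 12.2 kcal/mol, allow a margin of 0.9 kcal/mol; at least four cases in five stayed inside that.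

Here: 18.5 kcal/mol by the sum, 18.4 kcal/mol by the calculation: 0.1 kcal/mol apart, inside the margin.

How often such an estimate holds was counted on some computed cases of the class; for further cases it may hold less often.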